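`CO/[CH:5]=[CH:3]/[CH2:4][CH2:6]/[CH:2]=[CH:8]/C>>CO[C@H:5]([C@@H:8](C)[CH:2]=[CH2:6])[CH:3]=[CH2:4]`

`C/[CH:8]=[CH:2]/[CH2:6][CH2:4]/[CH:3]=[CH:5]/c1ccccc1>>C[C@H:8]([CH:2]=[CH2:6])[C@H:5](c1ccccc1)[CH:3]=[CH2:4]`

One class holds both reactions shown: taken from left to right as drawn, either one is a Cope rearrangement.

Same in both: a chain of six carbons, running C5, C3, C4, C6, C2, C8, with a methyl group on C8. On the left-hand side of each reaction stands one open-chain molecule with two carbon-carbon double bonds, C3-C5 and C8-C2, and the methylene carbons C4 and C6 linking them. On the right-hand side stands one open-chain isomer of it, with two vinyl groups that end in C4 and C6. C8-C5 forms. C6-C4 breaks. C3-C5 drops to a single bond. C8-C2 drops to a single bond. C4-C3 rises to a double bond. C2-C6 rises to a double bond. On the right, C5 and C8 each carry four different groups, and the drawing fixes the configuration of both. One group changes from member to member: the methoxy member has a methoxy group on C5, attached through its oxygen, and the phenyl member has a phenyl group on C5, attached through a ring carbon. On both sides that group stands directly on an atom whose bonds change: on the left on a carbon of the C3-C5 double bond, on the right on a carbon of the new bond C8-C5.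

Either member's reaction energy is a difference between the reactant and the product, each at its lowest located minimum: right-hand side less left-hand side; only the medium changes; the reaction energies stay electronic and at B3LYP-D3(BJ)/def2-SVP; in the solvent model no structure is relaxed again: reactants and products stand as optimised in the gas phase; two reaction energies within 1.0 kcal/mol of each other are too close to call; otherwise the more negative one is named as the lower.

In the gas phase the reaction energy of the methoxy member is 6.3 kcal/mol and that of the phenyl member 7.8 kcal/mol; the methoxy member's reaction energy is the lower of the two, by 1.5 kcal/mol.

The methoxy member's reaction energy in a conductor-like polarizable continuum model of acetonitrile amounts to 6.5 kcal/mol, the phenyl member's to 8.1 kcal/mol; the two differ by 1.6 kcal/mol, with the methoxy member the lower.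

The phenyl member's reaction energy less the methoxy member's equals the energy of an exchange on paper, in which the phenyl member's reaction runs forwards and the methoxy member's backwards.

The step from the gas phase to the conductor-like model of acetonitrile changes the reaction energy of the methoxy member by +0.2 kcal/mol and that of the phenyl member by +0.3 kcal/mol; the difference between the two changes by 0.1 kcal/mol, from +1.5 kcal/mol to +1.6 kcal/mol.

From 172 reactions of this class 218 pairs were formed and counted: the median shift of a reaction energy is 0.3 kcal/mol in size, the median change of a difference 0.3 kcal/mol; eight in ten differences change by 0.7 kcal/mol or less; a lower member can be named in the gas phase in 157 pairs: in the conductor-like model of acetonitrile the same member is lower in 147, the other in none, and the call is too close in 10; that count includes this pair.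

If a further pair from the class is to be judged, take the difference in the conductor-like model of acetonitrile to be its value in the gas phase: within 0.7 kcal/mol of that value eight times out of ten; the lower member stays the lower in 147 of 157 pairs that can be ranked; here the difference is no steadier than a single reaction energy, whose median shift is 0.3 kcal/mol against 0.3 kcal/mol; the counts compare one setting with the other and give no verdict on the continuum model.

In this pair the difference changes by 0.1 kcal/mol, within the rule's 0.7 kcal/mol; in the gas phase as in the conductor-like model of acetonitrile, the lower reaction energy belongs to the methoxy member.

How often such an estimate holds was counted on some computed cases of the class; for further cases it may hold less often.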